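Two bonds have to form and two have to break in `[BH3-:3][NH3+:6].C[C:7](C)=[N:2]c1cccc(Cl)c1>>[BH2:3][NH2:6].C[CH:7](C)[NH:2]c1cccc(Cl)c1`: H6-N2 and H3-C7 form, H6-N6 and B3-H3 break. C7-N2 drops to a single bond. Read from the drawing, H3 starts on boron and ends on C7, the carbon that carries the two methyl groups, while H6 starts on N6 and ends on N2, the nitrogen that carries the chlorine-bearing ring. B3 and N6 each keep two hydrogens.

As drawn, from left to right, this step is a transfer of two hydrogens from an amine borane to an imine.

How high does the saddle point of this step lie above the separated molecules? Is that height one number, or does it shift with the kind of energy quoted?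

What follows is electronic energy at ωB97M-V/def2-TZVP on geometries from B3LYP-D3(BJ)/def2-SVP in the gas phase wherever nothing else is named, with each barrier counted from the separated molecules. The saddle point carries a 12.5 kcal/mol barrier in electronic energy above the separated molecules at ωB97M-V/def2-TZVP//B3LYP-D3(BJ)/def2-SVP in the gas phase. Zero-point energy is the next term, and with it the step has an 11.5 kcal/mol barrier in electronic energy with zero-point energy above the separated molecules at ωB97M-V/def2-TZVP//B3LYP-D3(BJ)/def2-SVP in the gas phase. Passing on to enthalpy, the step shows a 10.3 kcal/mol barrier in enthalpy above the separated molecules at ωB97M-V/def2-TZVP//B3LYP-D3(BJ)/def2-SVP in the gas phase. Going from electronic energy to enthalpy at B3LYP-D3(BJ)/def2-SVP in the gas phase lowers the barrier, counted from the separated molecules, by 2.2 kcal/mol.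

The free energy of activation is the free energy difference between the transition state and the starting molecules at a given temperature and standard state, the quantity that enters the rate constant. In its plain harmonic form, the free energy gives a 23.8 kcal/mol barrier in free energy (harmonic, 1 atm) above the separated molecules at ωB97M-V/def2-TZVP//B3LYP-D3(BJ)/def2-SVP in the gas phase. The treatment of low modes is the next choice, and the scheme after Grimme brings a 23.9 kcal/mol barrier in free energy (low modes after Grimme, 1 atm) above the separated molecules at ωB97M-V/def2-TZVP//B3LYP-D3(BJ)/def2-SVP in the gas phase. The standard state is the last choice, and the harmonic form carries a 21.9 kcal/mol barrier in free energy (harmonic, 1 M) above the separated molecules at ωB97M-V/def2-TZVP//B3LYP-D3(BJ)/def2-SVP in the gas phase. With both choices applied, the step has a 22.0 kcal/mol barrier in free energy (low modes after Grimme, 1 M) above the separated molecules at ωB97M-V/def2-TZVP//B3LYP-D3(BJ)/def2-SVP in the gas phase.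

Where does the step lead? The step has a -21.6 kcal/mol reaction energy in electronic energy between the minima at the two ends of the path at ωB97M-V/def2-TZVP//B3LYP-D3(BJ)/def2-SVP in the gas phase. Its ends also show a -20.9 kcal/mol reaction energy in electronic energy between the minima at the two ends of the path at B3LYP-D3(BJ)/def2-SVP in the gas phase.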